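Put yourself in the seat of someone who sees only the drawn structures. The forecaster thought at once of a saturated ether giving up its ethyl group. Here is the reaction with its labels: `C[CH2:9][C@@H:2](C)[O:6][CH3:4]>>C[CH3:9].C[CH:2]=[O+:6][CH2-:4]`. Read it with me. In the reactant `C[CH2:9][C@@H:2](C)[O:6][CH3:4]`, C2 carries the ethyl group through C9, and O6 joins C2 to the methoxy carbon C4, which bears H4. On the product side you find `C[CH3:9]` and `[CH2-:4][O+:6]=[CH:2]C`. Which bonds change? C9-C2 breaks, C4-H4 breaks, and C9-H4 forms. The reacting atoms C9, C2, O6, C4 and H4 make a ring of five atoms at the transition state.

How would you estimate the barrier from that alone? The forecaster reasoned that two strong sigma bonds are given up. It reasoned that only one strong bond to hydrogen and a weak delocalised pi interaction over C2, O6 and C4 would come back. The forecaster judged the second product to be a high-energy dipole. The barrier was expected to stand above the cost of making such a product. The forecaster argued that the arrangement needed to hand H4 to a departing alkyl carbon would be awkward. It thought that the electron pairs on oxygen would help only once C2 and C4 had flattened. The methyl group on C2 was expected to steady the cationic end of the dipole slightly. From all this the forecaster concluded that the barrier should lie somewhat above the strength of an ordinary carbon-carbon bond.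

And the look of the saddle point? The forecaster reasoned that so costly a step should have a transition state resembling the product. It pictured C9-C2 as essentially broken, with the ethyl fragment expected to sit at a long distance from the oxonium-like framework. The hydrogen transfer was expected to define the saddle point. The forecaster pictured H4 between C4 and C9, and it thought that C9-H4 would be clearly longer than a finished bond though within bonding range.

The data set of Grambow, Pattanaik and Green gives the saddle point and the energies at ωB97X-D3/def2-TZVP: electronic energies in the gas phase, each side as the set optimised it, the molecules of a side together as one complex. Ours, at B3LYP-D3(BJ)/def2-SVP on the set's geometries, are the bond orders (Wiberg, IAO basis), the IAO charges and any energy named at that level. The set checked that the motion of the imaginary mode fits the bonds that change, and it reports no path followed down from the saddle point.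

Begin with the geometry, and with the carbon-carbon bond. The optimised structures have C9-C2 measuring 1.52 Å in the reactant and C9-C2 measuring 2.39 Å at the transition state. On that distance, the forecast of 2.75 Å for C9-C2 was 0.36 Å too long.

Where does the hydrogen sit? The bond it leaves shows C4-H4 measuring 1.10 Å in the reactant and C4-H4 measuring 1.46 Å at the transition state. The bond it makes shows C9-H4 measuring 1.32 Å, against C9-H4 measuring 1.09 Å in the products' complex. The blind forecast of 1.50 Å for C9-H4 at the transition state was 0.18 Å too long. Set the two bonds to H4 side by side: C9-H4 at the transition state, 1.32 Å, is shorter than C4-H4, 1.46 Å. The motion at this point has a single imaginary frequency of 1277i cm-1.

What do the bond orders say? At the saddle point you find C9-H4 with a bond order of 0.54 at the transition state, C4-H4 with a bond order of 0.42 and C9-C2 with a bond order of 0.32. The link from C2 to oxygen appears as C2-O6 with a bond order of 1.27. Turned into shares of change: C9-H4 has made 57% of its change in bond order, and C4-H4 has made 57% of its change in bond order. For the carbon-carbon bond, C9-C2 has made 69% of its change in bond order. As an overall figure, the three forming and breaking bonds have made 61% of their change in bond order on average, and the analysis assigns a synchronicity of 0.93 at the transition state. As for the character of the saddle point, the blind forecast that the transition state would be late holds: this is a late transition state.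

A glance at the charges on the ethyl carbon: the analysis has a charge of -0.23 e on C9 in the reactant and a charge of -0.39 e on C9 at the transition state. The methoxy carbon has a charge of -0.17 e on C4 in the reactant and a charge of -0.27 e on C4 at the transition state.

Now the energies. How costly is the step as a whole? The calculation finds a 76.9 kcal/mol reaction energy. For the way back there is a reverse barrier above the products' complex that comes to 20.9 kcal/mol. In the forward direction the computed result is a barrier above the reactant that comes to 97.9 kcal/mol. Against this value, the blind forecast of 98.0 kcal/mol for the barrier was 0.1 kcal/mol too high, which counts as a hit.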